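Let us begin with what the forecaster could see and what it could not. It had the structures, the bonds that change, the level, the medium and the question. It had no number from the calculation. So we put the same thing on the board: `C[C:3](=O)[O:1]/[CH:4]=[N:7]/c1cccc(C#N)c1>>C[C:3](=O)[N:7](c1cccc(C#N)c1)[CH:4]=[O:1]`. The step drawn here, read from left to right, is a Mumm rearrangement.

Let us read the drawing slowly. On the left C3, the carbonyl carbon of the acetyl group, is bonded to O1, and O1 is bonded to C4. C4 carries one hydrogen and a double bond to N7, and N7 carries the aryl ring with the cyano group in the meta position. On the right C3 is bonded to N7, and C4 is a formyl carbon with its double bond to O1. N7-C3 forms and O1-C3 breaks. C4-N7 drops to a single bond, and C4-O1 rises to a double bond. The acetyl group has moved from O1 to N7.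

From these structures the forecaster pictured the transition state as a tight ring of O1, C4, N7 and C3. The forecaster reasoned that such a ring would cost energy and that N7 must bend toward C3 as O1 lets go. It thought that the cyano group would make N7 a weaker nucleophile and add a little to the barrier. The forecaster expected a downhill step that would still carry a real barrier. It reasoned that both partial bonds at C3 would be long and of comparable length. The forecaster argued that the downhill direction would leave N7-C3 a little longer than O1-C3. It concluded that the ring would keep the transition state central.

We turn to the energies: the level is ωB97M-V/def2-TZVP//B3LYP-D3(BJ)/def2-SVP in the gas phase and the energies are given in electronic energy, unless something else is named; a barrier is counted from the reactant at its lowest located minimum. Where do the two ends of the step lie? The calculation has a -14.6 kcal/mol reaction energy in electronic energy between the separate, relaxed molecules of the two sides at ωB97M-V/def2-TZVP//B3LYP-D3(BJ)/def2-SVP in the gas phase. Now we ask about the climb between them. In the calculation, with the saddle point and the minima on both sides kept as optimised at B3LYP-D3(BJ)/def2-SVP, the barrier in electronic energy above the reactant at its lowest located minimum in the gas phase comes to 18.7 kcal/mol at B3LYP-D3(BJ)/def2-SVP, 18.6 kcal/mol at B3LYP-D3(BJ)/6-31G(d), 18.5 kcal/mol at PBE0-D3(BJ)/def2-TZVP, 21.5 kcal/mol at ωB97X-D/def2-SVP and 21.2 kcal/mol at ωB97M-V/def2-TZVP. The blind forecast of 30.0 kcal/mol for the barrier in electronic energy above the reactant at its lowest located minimum at ωB97M-V/def2-TZVP//B3LYP-D3(BJ)/def2-SVP in the gas phase was 8.8 kcal/mol too high.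

We can also let a continuum stand in for the surroundings. Toluene first: going from the gas phase to a conductor-like polarizable continuum model of toluene at B3LYP-D3(BJ)/def2-SVP, in electronic energy, moves the barrier, counted from the reactant at its lowest located minimum, by 0.1 kcal/mol, which counts as about the same, and going from the gas phase to the SMD (solvation model based on density) continuum model of toluene at B3LYP-D3(BJ)/def2-SVP, in electronic energy, lowers the barrier, counted from the reactant at its lowest located minimum, by 1.1 kcal/mol. Acetonitrile comes next: going from the gas phase to a conductor-like polarizable continuum model of acetonitrile at B3LYP-D3(BJ)/def2-SVP, in electronic energy, moves the barrier, counted from the reactant at its lowest located minimum, by 0.3 kcal/mol, which counts as about the same, and going from the gas phase to the SMD (solvation model based on density) continuum model of acetonitrile at B3LYP-D3(BJ)/def2-SVP, in electronic energy, lowers the barrier, counted from the reactant at its lowest located minimum, by 1.1 kcal/mol.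

Back to the atoms around C3. On the left of our drawing the optimised structure has O1-C3 at 1.41 Å at the reactant end of the path. At the saddle point the structure shows N7-C3 at 1.95 Å at the transition state, and the forecast of 1.95 Å for N7-C3 was exactly right, which counts as a hit. Its partner on the oxygen side comes in with O1-C3 at 1.84 Å. The forecast of 1.85 Å for O1-C3 was 0.01 Å too long, which counts as a hit. On the right of the drawing we find N7-C3 at 1.43 Å at the product end of the path.

Now the bonding itself, where the bond orders are of Wiberg's kind, in the IAO basis and the charges are IAO charges, at B3LYP-D3(BJ)/def2-SVP. At the saddle point the calculation has a bond order of 0.38 for N7-C3 at the transition state and a bond order of 0.41 for O1-C3. For the two bonds at C4 we write down a bond order of 1.40 for C4-O1 and a bond order of 1.50 for C4-N7.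

Charges go on the board atom by atom, each at two points of the path. For the atom that C3 leaves we have O1 with a charge of -0.31 e at the reactant end of the path and O1 with a charge of -0.42 e at the transition state. For the atom that receives C3 we have N7 with a charge of -0.32 e at the reactant end of the path and N7 with a charge of -0.29 e at the transition state. The migrating carbon itself appears as C3 with a charge of 0.53 e at the reactant end of the path and C3 with a charge of 0.51 e at the transition state.

Measured against the two ends of the path, N7-C3 stands at 37% of its change in bond order, and O1-C3 stands at 56% of its change in bond order. The two forming and breaking bonds have made 47% of their change in bond order on average. That brings us to the look of the saddle point as a whole: the blind forecast that the transition state would be central holds: this is a central transition state.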